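`[CH:3]#[N+:7][CH2-:4].c1cc([C:9]#[CH:2])co1>>c1cc([C:9]2=[CH:2][CH2:4][N:7]=[CH:3]2)co1`

`O=[N+]([O-])c1ccc([C:3]#[N+:7][CH2-:4])cc1.c1cc([C:9]#[CH:2])co1>>O=[N+]([O-])c1ccc([C:3]2=[N:7][CH2:4][CH:2]=[C:9]2c2ccoc2)cc1`

As drawn, from left to right, either reaction is a 1,3-dipolar cycloaddition of a nitrile ylide to an alkyne.

The single change between the two structures is the group on C3: a hydrogen atom in the hydrogen member, a 4-nitrophenyl ring in the 4-nitrophenyl member. That group sits directly on a reacting atom. In the 4-nitrophenyl member the nitro group stands para on the benzene ring, opposite the ring carbon bound to C3, so it is further off from the reacting atoms. The rest of the ylide is drawn alike in both members: C3 is triply bonded to N7, which carries a formal positive charge, and N7 is bonded to C4, a methylene end with a formal negative charge. The alkyne is the same molecule in both reactions. It has a furan ring on C9, and C2 is its terminal carbon, with one hydrogen.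

Two bonds form: C3-C9 and C4-C2. No bond breaks as drawn. C9-C2 is a triple bond in the alkyne and a double bond in the product.

Each product holds a five-membered ring with one nitrogen atom. Going round that ring, the atoms are C3, C9, C2, C4 and N7. C3 is double-bonded to N7, C4 is a methylene carbon between N7 and C2, and the furan ring is still on C9.

Gaps of 1.0 kcal/mol or less are left uncalled; both kinds of energy rest on the geometries computed at B3LYP-D3(BJ)/def2-SVP, and the harmonic frequencies are computed there too; for either member a barrier is the height above the separated molecules; the numbers compared are barriers at B3LYP-D3(BJ)/def2-SVP in the gas phase; the free energies are for 298.15 K, each molecule taken as an ideal gas at 1 atm; from two separated molecules a barrier in free energy also counts the free motion that is lost when the two move as one at the saddle point, which the electronic energy leaves out.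

In electronic energy, the hydrogen member has a barrier of 7.4 kcal/mol and the 4-nitrophenyl member one of 3.2 kcal/mol; the 4-nitrophenyl member's is the lower by 4.2 kcal/mol.

In free energy the barrier is 19.4 kcal/mol for the hydrogen member and 17.0 kcal/mol for the 4-nitrophenyl member: the 4-nitrophenyl member has the lower barrier, by 2.4 kcal/mol.

The change from electronic energy to free energy moves the hydrogen member's barrier by +12.0 kcal/mol and the 4-nitrophenyl member's by +13.8 kcal/mol; taken as the 4-nitrophenyl member's barrier less the hydrogen member's, the gap is -4.2 kcal/mol in electronic energy and -2.4 kcal/mol in free energy, a move of 1.8 kcal/mol.

With 164 pairs of 191 reactions of this class counted, a gap moves by 0.5 kcal/mol in the median where a barrier moves by 12.4 kcal/mol (sizes alone), and by 1.1 kcal/mol or less in eight pairs of ten; the order that is called in electronic energy, in 113 pairs, stands in free energy in 100, is turned round in 1 and is too close to call in 12; this pair is among those counted.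

For a further pair of this class, the estimate of the gap in free energy is the gap in electronic energy, to within 1.1 kcal/mol in eight cases of ten; a barrier by itself moves by 12.4 kcal/mol in the median, at least twice as far as a gap (0.5 kcal/mol); what is counted is what the change of the kind of energy does to a pair's gap, not the error of the harmonic treatment.

This pair's gap moves by 1.8 kcal/mol, beyond the allowance of 1.1 kcal/mol; and the order stands: the lower barrier is the 4-nitrophenyl member's in electronic energy and in free energy.

How often such an estimate holds was counted on some computed cases of the class; for further cases it may hold less often.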